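Start with the bonds that have to be made and broken in `O=C1C[CH2:4][CH2:1][NH:8]1>>O=C(C[CH3:4])[NH+:8]=[CH-:1]`: C4-H1 has to form, C1-H1 and C4-C1 have to break, and C1-N8 rises to a double bond. Sorted by what happens to the bonds, this step stands with steps that start from one molecule, from two public data sets, recomputed alike, in which likewise a carbon-hydrogen bond forms, a carbon-carbon bond breaks, a carbon-hydrogen bond breaks and a carbon-nitrogen single bond becomes a double bond. The class takes in which changing bonds share an atom and leaves out all else in a structure; in size the members go up to 10 non-hydrogen atoms.

What do you have on the left? A single molecule, a lactam, that is, a cyclic amide. Its ring runs from the carbonyl carbon through an unlabelled methylene carbon to C4, on to C1, then to N8 and back to the carbonyl carbon. What sits at the reacting atoms? C4 carries two hydrogens and is bonded to that unlabelled methylene carbon. C1 carries H1 and one further hydrogen. N8 carries one hydrogen and is bonded to the carbonyl carbon. And what do you have on the right? Again a single molecule, now an open chain. C4 has become the methyl end of a propanoyl group, with the former H1 as its third hydrogen. What is new at N8 is a positive formal charge. C1 is now a terminal carbon with one hydrogen and a negative formal charge. At the saddle point, three of the four named atoms form a ring, and the other labelled atom lies outside it.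

Geometries from B3LYP-D3(BJ)/def2-SVP; on them electronic energies in the gas phase, barriers from the minimum at the reactant end of the path. From B3LYP/def2-SVP to B3LYP-D3(BJ)/def2-SVP this step's barrier goes from 88.8 kcal/mol to 88.3 kcal/mol: by -0.5 kcal/mol. Among the 94 steps of its class computed alike the median move is 0.0 kcal/mol; between -0.5 kcal/mol and +0.4 kcal/mol lie eight of ten: this step lies at the lower edge of that span. A small median move, 0.0 kcal/mol: the allowance is what to mind; for a next step computed alike expect the barrier at B3LYP-D3(BJ)/def2-SVP within 0.5 kcal/mol of its barrier at B3LYP/def2-SVP plus the class's median: the sum lay that near in eight of ten or more of the steps counted. With nothing added this step's barrier at B3LYP/def2-SVP lies 0.5 kcal/mol from the one at B3LYP-D3(BJ)/def2-SVP; the class's median brings it to 88.8 kcal/mol, which is 0.5 kcal/mol off: within the allowance. This step is one of the 94 steps counted.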